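The diene `[CH2:7]=[CH:8]/[CH:1]=[CH:5]/Cl` carries a chlorine atom on its terminal carbon C5, while the other terminus, C7, is an unsubstituted methylene end. The second molecule, `[CH2:9]=[CH:6]C=O`, bears an aldehyde group on C6, and C9 is its methylene end. As drawn, C7-C6 forms and C5-C9 forms, so a six-membered carbocycle closes. Within the former diene, C7-C8 drops to a single bond, C1-C5 drops to a single bond, and C8-C1 rises to a double bond. In the alkene partner, C6-C9 drops to a single bond. In the product `O=C[C@H:6]1[CH2:7][CH:8]=[CH:1][C@H:5](Cl)[CH2:9]1` the chlorine stands on C5 and the aldehyde group on C6, with C9 between them. The reacting atoms form a ring of six at the transition state, which is exo, with the aldehyde carbonyl group s-cis to the reacting double bond beside it.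

The forecaster reasoned that the aldehyde group activates the alkene partner, and it thought the chlorinated diene to be only a middling counterpart. It reasoned that this placement of the two substituents is the electronically mismatched one, so the barrier should lie somewhat above that of the matched pairing. The forecaster argued that the exo approach and the s-cis shape would add to the climb. For the reaction energy, the forecaster reasoned that two pi bonds are exchanged for two sigma bonds, so a strongly negative value was expected.

On conventions, barriers are counted from the separated molecules; unless something else is named they are given in electronic energy, in the gas phase, at ωB97M-V/def2-TZVP//B3LYP-D3(BJ)/def2-SVP. For this saddle point the calculation finds a barrier of 18.2 kcal/mol in electronic energy above the separated molecules at ωB97M-V/def2-TZVP//B3LYP-D3(BJ)/def2-SVP in the gas phase. The blind forecast of 19.0 kcal/mol for the barrier in electronic energy above the separated molecules at ωB97M-V/def2-TZVP//B3LYP-D3(BJ)/def2-SVP in the gas phase lies 0.8 kcal/mol over the calculated value and counts as a hit. Concerning the energy of the whole step, the blind forecast of -37.0 kcal/mol for the reaction energy in electronic energy between the separate, relaxed molecules of the two sides at ωB97M-V/def2-TZVP//B3LYP-D3(BJ)/def2-SVP in the gas phase lies 10.1 kcal/mol over the calculated value.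

The same saddle point can be quoted in further kinds of energy. With vibrations included, going from electronic energy to electronic energy with zero-point energy at B3LYP-D3(BJ)/def2-SVP in the gas phase raises the barrier, counted from the separated molecules, by 2.1 kcal/mol. Next comes a barrier of 19.3 kcal/mol in enthalpy above the separated molecules at ωB97M-V/def2-TZVP//B3LYP-D3(BJ)/def2-SVP in the gas phase. The harmonic treatment yields a barrier of 33.1 kcal/mol in free energy (harmonic, 1 atm) above the separated molecules at ωB97M-V/def2-TZVP//B3LYP-D3(BJ)/def2-SVP in the gas phase. In the treatment of low modes after Grimme, the entropy of each vibration is placed between that of a harmonic oscillator and that of a free rotor, closer to the rotor the softer the vibration, while zero-point energy and enthalpy stay harmonic. Handled in this way, the step has a barrier of 33.5 kcal/mol in free energy (low modes after Grimme, 1 atm) above the separated molecules at ωB97M-V/def2-TZVP//B3LYP-D3(BJ)/def2-SVP in the gas phase. Changing the standard state of the harmonic value leaves a barrier of 31.2 kcal/mol in free energy (harmonic, 1 M) above the separated molecules at ωB97M-V/def2-TZVP//B3LYP-D3(BJ)/def2-SVP in the gas phase.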